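`c1ccc([C:5]#[N+:9][CH2-:1])cc1.c1cc([C:4]#[CH:6])co1`

The bonds to be made are C5-C4 and C1-C6, and none has to be broken: `c1ccc([C:5]#[N+:9][CH2-:1])cc1.c1cc([C:4]#[CH:6])co1>>c1ccc([C:5]2=[N:9][CH2:1][CH:6]=[C:4]2c2ccoc2)cc1`. As drawn, from left to right, this step is a 1,3-dipolar cycloaddition of a nitrile ylide to an alkyne.

What does the ylide bring to these bonds? `[CH2-:1][N+:9]#[C:5]c1ccccc1` has a chain of three heavy atoms, C5, N9 and C1. C5 bears a phenyl group and has a triple bond to N9. N9 carries the formal positive charge. C1 is a methylene end with two hydrogens, and it carries the formal negative charge.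

What does the alkyne bring? `[CH:6]#[C:4]c1ccoc1` has its triple bond between C4 and C6. C4 bears a furan ring, joined through a ring carbon that does not touch the ring oxygen. C6 is the terminal carbon and bears one hydrogen.

Which end meets which? C5, the carbon with the phenyl group, meets C4, the carbon with the furan ring. C1, the methylene end, meets C6, the carbon with the hydrogen.

What is new in the product? `[CH:6]1=[C:4](c2ccoc2)[C:5](c2ccccc2)=[N:9][CH2:1]1` has a five-membered ring of C5, N9, C1, C6 and C4. C4-C6, triple in the alkyne, is a double bond of this ring. N9 is now neutral and has a double bond to C5. C1 is a ring methylene between N9 and C6.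

Counted from the separated molecules: electronic energies, gas phase, geometries from B3LYP-D3(BJ)/def2-SVP throughout. From B3LYP/def2-SVP to B3LYP-D3(BJ)/def2-SVP this step's barrier goes from 12.8 kcal/mol to 4.6 kcal/mol: by -8.2 kcal/mol. Over 143 steps of the class, computed alike, that change has a median of -6.3 kcal/mol; its middle eight tenths run from -9.1 kcal/mol to -5.2 kcal/mol: this step lies inside that span. The rule to carry over to a next step of this class computed alike: barrier at B3LYP/def2-SVP plus the class's median gives the barrier at B3LYP-D3(BJ)/def2-SVP, within 2.8 kcal/mol for eight of ten or more of the steps counted. If nothing is added, this step's barrier at B3LYP/def2-SVP is 8.2 kcal/mol off the one at B3LYP-D3(BJ)/def2-SVP; the class's median added gives a sum of 6.5 kcal/mol, 1.9 kcal/mol away: within the allowance. This step is itself among the 143 steps counted.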